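`C/[N:8]=[CH:6]/[N:3]=[C:5](/C)[CH2:7]O`

A: Look at the groups first. In the reactant, C5 carries a methyl group and the hydroxymethyl carbon C7, N3 is double-bonded to C5, and C6, with its one hydrogen, links N3 to N8, which carries the other methyl group: `C/[N:8]=[CH:6]/[N:3]=[C:5](/C)[CH2:7]O>>C[N:8]([CH:6]=[N+:3]=[C-:5]C)[CH2:7]O`.

B: Now read the right-hand side. What has moved?

A: The hydroxymethyl group now stands on N8. So C7-N8 forms and C7-C5 breaks, in the same step. C6-N8 drops to a single bond and C6-N3 rises to a double bond. As drawn, N3 ends with a positive formal charge and C5 with a negative one, and C5 keeps its methyl group.

B: Where were the geometries found?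

A: The saddle point and the minima on both sides were optimised at B3LYP-D3(BJ)/def2-SVP. Every other level is a single point on those geometries.

B: Then two questions are open. How high is the barrier for this shift of C7 from carbon to nitrogen at that level, and what number does each of the other levels give on the same structures?

A: Barriers are counted from the minimum at the reactant end of the path; unless something else is named they are given in electronic energy, in the gas phase, at B3LYP-D3(BJ)/def2-SVP. For the shift of C7, the calculation finds a barrier in electronic energy above the minimum at the reactant end of the path at B3LYP-D3(BJ)/def2-SVP in the gas phase that comes to 89.4 kcal/mol.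

B: And the next level?

A: That single point returns a barrier in electronic energy above the minimum at the reactant end of the path at B3LYP/def2-SVP//B3LYP-D3(BJ)/def2-SVP in the gas phase that comes to 89.9 kcal/mol.

B: What do the two remaining levels give?

A: One of them yields a barrier in electronic energy above the minimum at the reactant end of the path at M06-2X/def2-TZVP//B3LYP-D3(BJ)/def2-SVP in the gas phase that comes to 96.6 kcal/mol. The other arrives at a barrier in electronic energy above the minimum at the reactant end of the path at ωB97M-V/def2-TZVP//B3LYP-D3(BJ)/def2-SVP in the gas phase that comes to 96.7 kcal/mol.

B: Now the two ends of the path. What separates the minima?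

A: In the same order of levels, the step carries a 41.2 kcal/mol reaction energy in electronic energy between the minima at the two ends of the path at B3LYP-D3(BJ)/def2-SVP in the gas phase. Next in line stands a 40.8 kcal/mol reaction energy in electronic energy between the minima at the two ends of the path at B3LYP/def2-SVP//B3LYP-D3(BJ)/def2-SVP in the gas phase. Then come a 42.0 kcal/mol reaction energy in electronic energy between the minima at the two ends of the path at M06-2X/def2-TZVP//B3LYP-D3(BJ)/def2-SVP in the gas phase and a 44.4 kcal/mol reaction energy in electronic energy between the minima at the two ends of the path at ωB97M-V/def2-TZVP//B3LYP-D3(BJ)/def2-SVP in the gas phase.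

B: Back to the barrier, and to the differences against the geometry's own level. What does the dispersion term do there?

A: At B3LYP-D3(BJ)/def2-SVP, in electronic energy, the D3(BJ) dispersion term moves the barrier, counted from the minimum at the reactant end of the path, by 0.5 kcal/mol, which counts as about the same.

B: And the next level in the order?

A: In electronic energy in the gas phase, the change from B3LYP-D3(BJ)/def2-SVP to M06-2X/def2-TZVP//B3LYP-D3(BJ)/def2-SVP raises the barrier, counted from the minimum at the reactant end of the path, by 7.2 kcal/mol.

B: The last one?

A: In electronic energy in the gas phase, the change from B3LYP-D3(BJ)/def2-SVP to ωB97M-V/def2-TZVP//B3LYP-D3(BJ)/def2-SVP raises the barrier, counted from the minimum at the reactant end of the path, by 7.3 kcal/mol.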